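`C[Si](C)(C)C[C@H:9]1[C:7](=O)[CH:8]=[C:2]1Cl`

The bond to be broken is C7-C9, and the drawing shows no bond to be made between atoms that start apart: `C[Si](C)(C)C[C@H:9]1[C:7](=O)[CH:8]=[C:2]1Cl>>C[Si](C)(C)C/[CH:9]=[C:2](\Cl)[CH:8]=[C:7]=O`. As drawn, from left to right, this step is an electrocyclic ring opening of a cyclobutenone to a vinylketene.

The reactant holds a four-membered carbon ring, running C9, C7, C8, C2 and back to C9. C7 is the carbonyl carbon, C2 bears the chlorine, C8 bears one hydrogen, and C9 bears one hydrogen and the trimethylsilylmethyl group. The ring double bond joins C8 and C2, and C9 is a stereocentre as drawn. Cutting C7-C9 separates the carbonyl carbon from the saturated ring carbon, so the ring becomes an open chain that runs C9, C2, C8, C7. The product keeps the chlorine on C2 and the silylmethyl group on C9, and C7 stands doubly bonded to both C8 and its oxygen. Against the reactant, C7-C8 rises to a double bond, C2-C9 rises to a double bond, and C8-C2 drops to a single bond. The stereocentre at C9 is gone in the product, where C2-C9 carries a drawn double-bond geometry.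

The open questions now concern the path itself. Throughout, read every energy as electronic energy at B3LYP-D3(BJ)/def2-SVP in the gas phase unless the sentence names something else, and every barrier as measured from the minimum at the reactant end of the path. By bond order is meant the Wiberg bond order in the IAO basis, by charge the IAO charge. Along the path the bonds change in one stage.

Where does the transition state lie? The transition state lies at 51% of the stretch of the path in which the bonds change. At which place on the stretch is the change in C7-C9 at its midpoint? C7-C9 is half changed at 49% of that stretch. How far has the breaking bond changed at the transition state? At the transition state the breaking bond stands at 54% of its change in bond order; under 40% counts as early and over 60% as late, so it is central; the per cent of the stretch measures something else, the place on the way.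

What still holds C7 and C9 together in the middle of the stretch? The point at 50% of the stretch of the path in which the bonds change has an electronic energy at B3LYP-D3(BJ)/def2-SVP in the gas phase of 20.2 kcal/mol above the minimum at the reactant end of the path, with 2.07 Å for C7-C9 (bond order 0.46). How high is the climb from the reactant? The calculation assigns the step a barrier of 20.2 kcal/mol at B3LYP-D3(BJ)/def2-SVP in the gas phase, in electronic energy, above the minimum at the reactant end of the path. Beside it stands a barrier of 24.2 kcal/mol at ωB97M-V/def2-TZVP//B3LYP-D3(BJ)/def2-SVP in the gas phase, in electronic energy, above the minimum at the reactant end of the path.

What remains of C7-C9 beyond the transition state? The point at 97% of the stretch of the path in which the bonds change has an electronic energy at B3LYP-D3(BJ)/def2-SVP in the gas phase of 7.3 kcal/mol above the minimum at the reactant end of the path, with 2.51 Å for C7-C9 (bond order 0.09). From the point at 97% of that stretch the energy has 11.8 kcal/mol yet to fall to the minimum at the product end of the path. For the step, the calculation finds a -4.5 kcal/mol reaction energy at B3LYP-D3(BJ)/def2-SVP in the gas phase, in electronic energy, between the minima at the two ends of the path.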